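The forecaster thought of one thing on seeing the structures: a shift around a cycle of six atoms, done in a single event. I follow that thought before I look at any number.

I start from the reactant, `C/[CH:2]=[CH:8]/[CH2:11][O:7][c:6]1cc[c:10](Br)[cH:9][cH:4]1`. O7 sits on ring carbon C6 and carries the methylene C11. C11 is joined to C8, and C8 is doubly bonded to C2, which bears the methyl group. C4 is the ring carbon next to C6. The bromine is on C10, across the ring from C6. The product is `C[C@H:2]([CH:8]=[CH2:11])[C@@H:4]1[C:6](=[O:7])C=C[C:10](Br)=[CH:9]1`. I read the changes off the two drawings. C4-C2 forms. O7-C11 breaks. C6-O7 rises to a double bond. C11-C8 rises to a double bond. C8-C2 drops to a single bond. C4 ends up with four single bonds, so the six-membered carbon ring of the product is a dienone.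

Now the forecaster's route to a barrier. The forecaster reasoned that the ring gives up its cyclic delocalisation within this very step, and it reasoned that this would be the main cost. It expected the boat arrangement to add a further penalty compared with the alternative shape. The bromine should change the barrier only slightly, in the forecaster's view. From these thoughts the forecaster concluded that the barrier would be a demanding one for a thermal rearrangement.

Next, the lengths. The forecaster argued that the oxygen, on its way to a carbonyl, would push the breaking bond along. The forecaster pictured the methyl group on C2 as support for some positive character on the allyl fragment, which an open geometry would tolerate. It therefore expected both changing bonds to be long at the saddle point, with the forming bond expected to be the longer of the two.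

Last, the position on the path. The forecaster reasoned that the cost of reaching the dienone would push the saddle point toward the product side. It thought that the open geometry would pull it back again. Its guess was a central transition state.

That is the forecast. Now I go through the calculation, one item at a time, geometry before energy.

I take the new carbon-carbon contact. The optimised saddle point has a C4-C2 distance of 2.29 Å at the transition state, on the way to a C4-C2 distance of 1.57 Å at the product end of the path. For this contact, the blind forecast of 2.25 Å for C4-C2 at the transition state was 0.04 Å too short, which counts as a hit.

I move to the ether bond. It starts with an O7-C11 distance of 1.42 Å at the reactant end of the path. At the top of the path the calculation finds an O7-C11 distance of 2.36 Å at the transition state. The forecast of 2.05 Å for O7-C11 was 0.31 Å too short. The guess that the forming bond would be the longer of the two did not hold.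

How far has each bond come? I need a convention here: by bond order is meant the Wiberg bond order in the IAO basis, by charge the IAO charge, at B3LYP-D3(BJ)/def2-SVP. The saddle point carries a C4-C2 bond order of 0.34 at the transition state and an O7-C11 bond order of 0.17. In terms of progress, C4-C2 stands at 36% of its change in bond order, and O7-C11 stands at 82% of its change in bond order. As for the sequence, along the path C4-C2 lags behind O7-C11. The carbonyl and the allyl end can be read the same way, with a C6-O7 bond order of 1.53 at the transition state and a C11-C8 bond order of 1.63. I also check the oxygen, which goes from -0.33 e on O7 at the reactant end of the path to -0.46 e on O7 at the transition state.

Where does that place the saddle point on the path? On average the two forming and breaking bonds stand at 59% of their change in bond order. On the question of position, the blind forecast that the transition state would be central holds: this is a central transition state.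

Only the energy is left. One convention again: energies are given in electronic energy at B3LYP-D3(BJ)/def2-TZVP//B3LYP-D3(BJ)/def2-SVP in the gas phase, unless something else is named, and a barrier is counted from the reactant at its lowest located minimum. The step to the dienone has a reaction energy of 12.8 kcal/mol in electronic energy between the separate, relaxed molecules of the two sides at B3LYP-D3(BJ)/def2-TZVP//B3LYP-D3(BJ)/def2-SVP in the gas phase. The boat saddle point stands for a barrier in electronic energy above the reactant at its lowest located minimum at B3LYP-D3(BJ)/def2-TZVP//B3LYP-D3(BJ)/def2-SVP in the gas phase that comes to 33.9 kcal/mol. Against that number, the blind forecast of 37.0 kcal/mol for the barrier in electronic energy above the reactant at its lowest located minimum at B3LYP-D3(BJ)/def2-TZVP//B3LYP-D3(BJ)/def2-SVP in the gas phase was 3.1 kcal/mol too high. This step's barrier is better taken from ωB97M-V/def2-TZVP, which on the same geometries gives 43.0 kcal/mol.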